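What could the forecaster see, and what was hidden from it? It saw the open chain `C[C:2](=[N:9]/N)/[C:6](C)=[CH:3]/O` and the ring `C[C:2]1=[C:6](C)[C@@H:3](O)[N:9]1N`, the list of bonds that change, and the question asked. It saw no energy, no distance and no bond order.

The drawn structures already say which atoms are involved. N9 is doubly bonded to C2, C2 is singly bonded to C6, and C6 is doubly bonded to C3, which carries the hydroxyl group. N9 carries an amino group, and C2 and C6 each carry a methyl group. In the product C3-N9 forms, so a ring of four atoms closes. C6-C3 drops to a single bond, C2-C6 rises to a double bond, and C2-N9 drops to a single bond.

What did the forecaster make of this? The forecaster reasoned that a four-electron ring closure of this kind would run against the easy direction of the opening of a small ring. It expected the two ends of a short chain to have trouble twisting and reaching bonding distance. It expected the product to cost energy against the conjugated open chain. From that cost the forecaster inferred that the transition state would lie late on the path, with a geometry close to the ring. The forecaster thought that the methyl, hydroxyl and amino groups would help hardly at all. It guessed a barrier on these lines, and it guessed a length for the new carbon-nitrogen bond that should suit a saddle point near the ring.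

What has to be known about the saddle point itself? The reacting atoms form a ring of four atoms there, and along the path the bonds change in one stage. The next question is how close N9 has come to C3. The calculation gives a C3-N9 distance of 2.17 Å at the transition state, to be set beside a C3-N9 distance of 1.54 Å at the product end of the path.

A distance alone does not tell how much bond there is, and a word on definitions is needed: the charges are IAO charges and the bond orders are of Wiberg's kind, in the IAO basis, at B3LYP-D3(BJ)/def2-SVP. The calculation gives a C3-N9 bond order of 0.45 at the transition state, and C3-N9 has made 48% of its change in bond order. What of the three bonds of the old chain? The calculation finds a C6-C3 bond order of 1.25, a C2-C6 bond order of 1.52 and a C2-N9 bond order of 1.30.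

Does charge move between the two ends as they meet? For C3 the calculation gives a charge of 0.07 e on C3 at the reactant end of the path and a charge of 0.16 e on C3 at the transition state. For N9 it gives a charge of -0.19 e on N9 at the reactant end of the path and a charge of -0.32 e on N9 at the transition state.

Only now does the height of the climb come into question, and a convention has to stand ahead of it: energies are given in electronic energy at ωB97M-V/def2-TZVP//B3LYP-D3(BJ)/def2-SVP in the gas phase, unless something else is named, and a barrier is counted from the minimum at the reactant end of the path. How high is the saddle point, and does the answer depend on the functional? According to the calculations, the same saddle point gives a barrier in electronic energy above the minimum at the reactant end of the path in the gas phase of 53.5 kcal/mol at B3LYP-D3(BJ)/def2-SVP, 54.6 kcal/mol at M06-2X/def2-TZVP and 52.1 kcal/mol at ωB97M-V/def2-TZVP. What does the ring cost once it is closed? The calculation gives a reaction energy of 15.4 kcal/mol in electronic energy between the minima at the two ends of the path at ωB97M-V/def2-TZVP//B3LYP-D3(BJ)/def2-SVP in the gas phase.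

That leaves the three guesses, taken one at a time. On the length of the new bond: the blind forecast of 2.05 Å for C3-N9 at the transition state came out 0.12 Å too short, which counts as a hit. On the place of the saddle point along the path: the blind forecast that the transition state would be late does not hold: the transition state is central. On the height of the climb: the blind forecast of 40.0 kcal/mol for the barrier in electronic energy above the minimum at the reactant end of the path at ωB97M-V/def2-TZVP//B3LYP-D3(BJ)/def2-SVP in the gas phase came out 12.1 kcal/mol too low.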